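Student: When this sulfine meets this ring alkene, what happens to the bonds, and how high is the barrier?

Tutor: Start with what the drawing tells you: the groups around the reacting atoms. Here is the step as drawn: `C[C:1](C)=[S+:8][O-:5].FC(F)[C:7]1=[CH:9]CCC1>>C[C:1]1(C)[S:8][O:5][C@@:7]2(C(F)F)CCC[C@@H:9]12`. In the partner on the left, C1 carries two methyl groups and a double bond to S8, and S8 in turn carries O5. The formal charges stand on these last two atoms, plus on S8 and minus on O5. In the partner on the right, C7 and C9 are the two ends of the ring double bond. C7 carries a difluoromethyl group and a ring methylene, while C9 carries one hydrogen and a ring methylene. The carbon ring of that alkene holds five atoms as drawn.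

As drawn, from left to right, this step is a 1,3-dipolar cycloaddition of a sulfine (a thiocarbonyl oxide) to an alkene. The group on the reacting carbon of the ring sits under the dipole's middle atom, and the ring that holds the reacting double bond points away from that atom.

Now compare the two sides of the arrow. Two bonds form, C1-C9 and O5-C7. C1-S8 drops to a single bond, and so does C9-C7. C1 keeps both methyl groups, C9 keeps its hydrogen, and C7 keeps its difluoromethyl group. The drawn product has a new ring running through C1, S8, O5, C7 and C9, fused to the old ring at C7 and C9, and it bears no formal charges.

To follow this along the path, two conventions are needed: barriers are counted from the complex of the two partners; unless something else is named they are given in electronic energy, in the gas phase, at B3LYP-D3(BJ)/def2-SVP, and bond orders are Wiberg bond orders in the IAO basis.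

How far apart do C1 and C9 stand, and O5 and C7, at a point on the way up? 24% into the stretch of the path in which the bonds change, the electronic energy at B3LYP-D3(BJ)/def2-SVP in the gas phase stands at 17.3 kcal/mol above the complex of the two partners; C1-C9 is 2.52 Å long (bond order 0.16), O5-C7 is 2.33 Å long (0.14).

Where does the transition state lie? The transition state lies at 43% of the stretch of the path in which the bonds change.

How high is it? The calculation arrives at a barrier in electronic energy above the complex of the two partners at B3LYP-D3(BJ)/def2-SVP in the gas phase that comes to 20.6 kcal/mol. Right beside it stands a barrier in electronic energy above the complex of the two partners at ωB97M-V/def2-TZVP//B3LYP-D3(BJ)/def2-SVP in the gas phase that comes to 29.1 kcal/mol.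

Along the path the bonds change in one stage.

How far have the two forming bonds come at the transition state? The two forming bonds have made 35% of their change in bond order at the transition state, on average: by that measure (under 40% early, over 60% late) it is early; where it lies on the way, in per cent of the stretch, is another measure.

Now look at C1-C9 and O5-C7 once more, on the way down from the transition state. 97% into the stretch of the path in which the bonds change, the electronic energy at B3LYP-D3(BJ)/def2-SVP in the gas phase stands at 17.3 kcal/mol below the complex of the two partners; C1-C9 is 1.69 Å long (bond order 0.93), O5-C7 is 1.58 Å long (0.86). The point at 97% of that stretch is not the path's end: its energy stands 13.7 kcal/mol above the minimum at the product end of the path. For the whole step the calculation gives a reaction energy in electronic energy between the minima at the two ends of the path at B3LYP-D3(BJ)/def2-SVP in the gas phase that comes to -31.0 kcal/mol. A basis as small as def2-SVP describes oxidised sulfur poorly. This step's reaction energy is better taken from ωB97M-V/def2-TZVP, which on the same geometries gives -26.7 kcal/mol.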